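Which bonds have to be made and which broken in `C[N-:9][N+:2]#[C:1]C(F)(F)F.CO[C:6]#[CH:5]>>CO[c:6]1[c:1](C(F)(F)F)[n:2][n:9](C)[cH:5]1`?

As drawn, from left to right, this step is a 1,3-dipolar cycloaddition of a nitrile imine to an alkyne.

Two bonds form, C1-C6 and N9-C5, and the drawing shows none that breaks. C1-N2 is drawn triple in the first reactant and C6-C5 triple in the second; each of them stands in the new ring of the product.

What sits at the atoms that take part? In the first reactant, N9 carries a methyl group and the negative formal charge, N2 carries the positive formal charge, and C1 carries the trifluoromethyl group. In the second reactant, C6 carries the methoxy group and C5 is the terminal carbon, with its hydrogen.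

Which end of the alkyne meets which end of the nitrile imine? The methoxy-bearing C6 is joined to C1, and the terminal C5 is joined to N9. What is new in the product is a five-membered ring of C1, N2, N9, C5 and C6, uncharged as drawn, with the trifluoromethyl group on C1, the methoxy group on C6, the methyl group on N9 and hydrogen on C5.

Barriers from the separated molecules, in electronic energy, in the gas phase, on geometries optimised at B3LYP-D3(BJ)/def2-SVP. -5.2 kcal/mol: by so much this step's barrier moves from B3LYP/def2-SVP, 10.1 kcal/mol, to B3LYP-D3(BJ)/def2-SVP, 4.9 kcal/mol. That move has a median of -6.0 kcal/mol in its class (112 steps computed alike) and runs from -7.6 kcal/mol to -4.8 kcal/mol in eight of ten: this step lies inside that span. For a next step of this class computed alike, add the class's median to its barrier at B3LYP/def2-SVP and allow 1.6 kcal/mol either way for the barrier at B3LYP-D3(BJ)/def2-SVP: in the class itself that held for eight of ten or more of the steps. Left as it stands, this step's 10.1 kcal/mol at B3LYP/def2-SVP lies 5.2 kcal/mol from its barrier at B3LYP-D3(BJ)/def2-SVP; adding the median gives 4.1 kcal/mol and leaves 0.8 kcal/mol: within the allowance. This step is itself among the 112 steps counted.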